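For the step `C[c:4]1nc[cH:3][n:5][n:2]1.CC(C)(C)[C:7]#[CH:1]>>CC(C)(C)[c:7]1[cH:3]cn[c:4](C)[cH:1]1.[N:5]#[N:2]`, how high is the barrier at each of three levels of theory, and how large is the shift between them?

Two bonds have to form, C4-C1 and C3-C7, and two have to break, C4-N2 and N5-C3. In `C[c:4]1nc[cH:3][n:5][n:2]1` the six ring atoms run C4, N2, N5, C3, then a ring carbon and a ring nitrogen back to C4, so C4 and C3 stand opposite each other, and C4 carries the methyl group. In `[CH:1]#[C:7]C(C)(C)C` C7 carries the tert-butyl group and C1 its hydrogen. The two alkyne carbons bridge the opposite ring atoms, C1 at C4 and C7 at C3. N2 and N5 remain bonded to each other and leave as `N#N`. The remaining atoms close the six-membered ring of `C[c:4]1[cH:1][c:7](C(C)(C)C)[cH:3]cn1`, with C1 between the methyl-bearing C4 and the tert-butyl-bearing C7.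

As drawn, from left to right, this step is a Diels-Alder reaction of a triazine or pyridazine with an alkyne in which dinitrogen leaves in the same kinetic step. From the saddle point the path followed at this level leads down to the aromatic ring and dinitrogen and passes the bicyclic adduct's geometry without stopping at a minimum.

The saddle point and the minima on both sides were optimised at B3LYP-D3(BJ)/def2-SVP; each other level here is a single point on those structures. Two questions stand open. How high does the saddle point lie? And what figure does each other level give for the barrier and for the reaction energy?

The setting, unless another is named: electronic energy, B3LYP-D3(BJ)/def2-SVP, the gas phase, with a barrier measured from the separated molecules. For the climb to the saddle point, the calculation gives a barrier that comes to 20.5 kcal/mol in electronic energy above the separated molecules at B3LYP-D3(BJ)/def2-SVP in the gas phase. The step as a whole carries a -95.7 kcal/mol reaction energy in electronic energy between the separate, relaxed molecules of the two sides at B3LYP-D3(BJ)/def2-SVP in the gas phase.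

Now the single points, one level after the other, beginning with PBE0-D3(BJ)/def2-TZVP. This single point yields a barrier that comes to 20.1 kcal/mol in electronic energy above the separated molecules at PBE0-D3(BJ)/def2-TZVP//B3LYP-D3(BJ)/def2-SVP in the gas phase. For the whole step it yields a -95.9 kcal/mol reaction energy in electronic energy between the separate, relaxed molecules of the two sides at PBE0-D3(BJ)/def2-TZVP//B3LYP-D3(BJ)/def2-SVP in the gas phase. How large is the shift in the barrier? Set against B3LYP-D3(BJ)/def2-SVP, PBE0-D3(BJ)/def2-TZVP//B3LYP-D3(BJ)/def2-SVP moves the barrier, counted from the separated molecules, by 0.4 kcal/mol: the two values count as about the same; both barriers are in electronic energy in the gas phase.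

The remaining level is ωB97M-V/def2-TZVP. Its single point returns a barrier that comes to 24.0 kcal/mol in electronic energy above the separated molecules at ωB97M-V/def2-TZVP//B3LYP-D3(BJ)/def2-SVP in the gas phase. For the whole step it returns a -97.9 kcal/mol reaction energy in electronic energy between the separate, relaxed molecules of the two sides at ωB97M-V/def2-TZVP//B3LYP-D3(BJ)/def2-SVP in the gas phase. And the shift in the barrier here? Set against B3LYP-D3(BJ)/def2-SVP, ωB97M-V/def2-TZVP//B3LYP-D3(BJ)/def2-SVP raises the barrier, counted from the separated molecules, by 3.5 kcal/mol; both barriers are in electronic energy in the gas phase.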